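Which bonds have to be made and which have to be broken to get from one side to the other in `CO[C:2](=[O:5])[C@H:3](C)[Si:6](C)(C)C>>CO/[C:2]([O:5][Si:6](C)(C)C)=[CH:3]\C`?

Si6-O5 has to form, and Si6-C3 has to break. The step drawn here, read from left to right, is a 1,3-shift of a silyl group from carbon to oxygen.

Reactant and product are isomers, with the same atoms on both sides. Start on the left, where the molecule is a methyl ester. Its carbonyl carbon C2 carries O5 as a double-bonded oxygen, a methoxy group and C3. C3 is a stereocentre as drawn, and its four partners are C2, a hydrogen, a methyl group and Si6. Si6 is the silicon of a trimethylsilyl group, with three methyl groups on it and C3 as its fourth partner.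

On the right stands a silyl ketene acetal, and the carbonyl group is gone. C3-C2 rises to a double bond, and C2-O5 drops to a single bond. C3 now has three partners: C2, its hydrogen and its methyl group. It is no longer a stereocentre. C2 carries two oxygens, the methoxy oxygen and O5, along with its double bond to C3. Si6 is bonded to O5, which now has two single bonds, one to C2 and one to Si6.

The geometries come from B3LYP-D3(BJ)/def2-SVP and stay the same at both levels; reaction energies are differences between the reactant and the product, each at its lowest located minimum; the energies are electronic, in the gas phase. This step's reaction energy reads 6.8 kcal/mol at B3LYP-D3(BJ)/def2-SVP and 5.3 kcal/mol at ωB97M-V/def2-TZVP: a shift of -1.5 kcal/mol. Over 203 counted steps of this class, the median shift is -1.8 kcal/mol, with eight of ten between -2.6 kcal/mol and -0.4 kcal/mol; this step, one of those counted, lies inside that span. As to a further step of the class, take 1.8 kcal/mol off the value at B3LYP-D3(BJ)/def2-SVP, and the result estimates its reaction energy at ωB97M-V/def2-TZVP, usually to within 1.4 kcal/mol (how far the span above reaches from its median); it is the shift's spread that the margin measures: how near either level comes to the true value is another matter. On this step: 6.8 kcal/mol less 1.8 kcal/mol gives 5.0 kcal/mol; the calculation at ωB97M-V/def2-TZVP has 5.3 kcal/mol, 0.3 kcal/mol away, inside the margin.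

How often such an estimate holds was counted on some computed cases of the class; for further cases it may hold less often.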